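Methyl groups sit on or next to every reacting atom in `C/[CH:5]=[N+:3](/C)[O-:2].C/[CH:1]=[N:8]/C>>C[C@@H:5]1[N:3](C)[O:2][C@H:1](C)[N:8]1C`. As drawn, from left to right, this step is a 1,3-dipolar cycloaddition of a nitrone to an imine. In the nitrone, `C/[CH:5]=[N+:3](/C)[O-:2]`, C5 bears one hydrogen and one methyl group and is doubly bonded to N3. N3 carries a methyl group of its own and is singly bonded to O2. The drawing puts a formal positive charge on N3 and a formal negative charge on O2, and O2 has no other substituent. The three atoms C5, N3 and O2 make up the reacting unit of this molecule, with carbon at one end and oxygen at the other. In the imine, `C/[CH:1]=[N:8]/C`, C1 bears one hydrogen and one methyl group and is doubly bonded to N8. N8 bears a methyl group and no hydrogen. Beyond these methyl groups and hydrogens, neither molecule carries a substituent.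

Two bonds form. C5-N8 forms between the carbon end of the nitrone and the imine nitrogen, and O2-C1 forms between the oxygen end of the nitrone and the imine carbon. In the same step, C5-N3 drops to a single bond and N8-C1 drops to a single bond. At the transition state, the reacting atoms form a ring of five atoms, and the shape is exo.

The product, `C[C@@H:5]1[N:3](C)[O:2][C@H:1](C)[N:8]1C`, contains a new saturated five-membered ring made up of one oxygen, two nitrogens and two carbons. C5 now bears N3, N8, a methyl group and a hydrogen, while C1 bears O2, N8, a methyl group and a hydrogen. Both carbons are drawn as stereocentres, and the formal charges are gone.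

The geometries come from B3LYP-D3(BJ)/def2-SVP; the barriers, electronic energies in the gas phase, count from the separated molecules. At B3LYP-D3(BJ)/def2-SVP this step's barrier is 9.5 kcal/mol, at B3LYP-D3(BJ)/def2-TZVP 15.4 kcal/mol: a move by +5.9 kcal/mol. The class's own record, 47 steps computed alike: a median move of +5.0 kcal/mol, eight of ten from +4.0 kcal/mol to +6.0 kcal/mol: this step lies inside that span. In eight of ten or more of these steps the class's median, added to the barrier at B3LYP-D3(BJ)/def2-SVP, gave the barrier at B3LYP-D3(BJ)/def2-TZVP to within 1.0 kcal/mol: on a next step of the class computed alike allow for that much. This step's own sum, 14.5 kcal/mol, misses its barrier at B3LYP-D3(BJ)/def2-TZVP by 0.9 kcal/mol: within the allowance; without the median added the miss is 5.9 kcal/mol; this step is one of the 47 steps counted.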